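The reaction under discussion is `Fc1ccccc1[C:8]#[N+:5][S-:6].NC(=O)[CH:7]=[CH2:9]>>NC(=O)[C@@H:7]1[S:6][N:5]=[C:8](c2ccccc2F)[CH2:9]1`. In the left partner, C8 carries a phenyl ring with fluorine ortho to C8 and is drawn triple-bonded to N5, which bears a formal positive charge; N5 is bonded to S6, which bears a formal negative charge. In the right partner, C7 carries the primary amide group and is drawn double-bonded to C9, a methylene end. Two bonds form, C8-C9 and S6-C7. C9-C7 drops to a single bond, and C8-N5 is drawn double on the right. The product `NC(=O)[C@H:7]1[CH2:9][C:8](c2ccccc2F)=[N:5][S:6]1` holds a five-membered ring. In it the amide group stays on C7, now next to S6, and the fluorophenyl ring stays on C8, now next to C9.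

The step drawn here, read from left to right, is a 1,3-dipolar cycloaddition of a nitrile sulfide to an alkene. The calculated transition state has the s-cis shape: the oxygen of the carbonyl group on C7 lies on the same side of its bond to C7 as the double bond C9-C7.

How high does the saddle point of this step lie? And what number does that one saddle point carry in each kind of energy?

For the discussion that comes next, the level is ωB97M-V/def2-TZVP//B3LYP-D3(BJ)/def2-SVP in the gas phase and the energies are given in electronic energy, unless something else is named; a barrier is counted from the separated molecules. On that footing the calculation gives a barrier of 5.8 kcal/mol in electronic energy above the separated molecules at ωB97M-V/def2-TZVP//B3LYP-D3(BJ)/def2-SVP in the gas phase. Every figure on the barrier below belongs to this same saddle point.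

Zero-point energy is the next term to bring in. Going from electronic energy to electronic energy with zero-point energy at B3LYP-D3(BJ)/def2-SVP in the gas phase raises the barrier, counted from the separated molecules, by 1.1 kcal/mol. The saddle point then carries a barrier of 6.9 kcal/mol in electronic energy with zero-point energy above the separated molecules at ωB97M-V/def2-TZVP//B3LYP-D3(BJ)/def2-SVP in the gas phase. Enthalpy is the next rung, and there the step has a barrier of 6.4 kcal/mol in enthalpy above the separated molecules at ωB97M-V/def2-TZVP//B3LYP-D3(BJ)/def2-SVP in the gas phase.

Free energy comes next, with a barrier of 19.4 kcal/mol in free energy (harmonic, 1 atm) above the separated molecules at ωB97M-V/def2-TZVP//B3LYP-D3(BJ)/def2-SVP in the gas phase. Expressed as a shift, going from electronic energy to free energy (harmonic, 1 atm) at B3LYP-D3(BJ)/def2-SVP in the gas phase raises the barrier, counted from the separated molecules, by 13.6 kcal/mol.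

The treatment of low modes after Grimme gives each vibration an entropy between that of a harmonic oscillator and that of a free rotor, closer to the rotor the softer the vibration, while zero-point energy and enthalpy stay harmonic. Under that treatment the step has a barrier of 20.5 kcal/mol in free energy (low modes after Grimme, 1 atm) above the separated molecules at ωB97M-V/def2-TZVP//B3LYP-D3(BJ)/def2-SVP in the gas phase.

The standard state is the remaining choice. Changing it in the harmonic treatment leaves the step with a barrier of 17.5 kcal/mol in free energy (harmonic, 1 M) above the separated molecules at ωB97M-V/def2-TZVP//B3LYP-D3(BJ)/def2-SVP in the gas phase. Changing it under the low-mode treatment leaves a barrier of 18.6 kcal/mol in free energy (low modes after Grimme, 1 M) above the separated molecules at ωB97M-V/def2-TZVP//B3LYP-D3(BJ)/def2-SVP in the gas phase.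

Where does the step lead?

The step has a reaction energy in electronic energy between the minima at the two ends of the path at ωB97M-V/def2-TZVP//B3LYP-D3(BJ)/def2-SVP in the gas phase that comes to -39.6 kcal/mol. The path shows a reaction energy in electronic energy between the minima at the two ends of the path at B3LYP-D3(BJ)/def2-SVP in the gas phase that comes to -29.2 kcal/mol.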